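`COC(=O)c1ccc([C@@H:8]2[CH:4]=[CH:2][CH2:3]2)cc1>>COC(=O)c1ccc(/[CH:8]=[CH:4]/[CH:2]=[CH2:3])cc1`

`c1ccc(C[C@H:8]2[CH:4]=[CH:2][CH2:3]2)cc1>>c1ccc(C/[CH:8]=[CH:4]/[CH:2]=[CH2:3])cc1`

Taken from left to right as drawn, the one reaction is an electrocyclic ring opening of a cyclobutene and so is the other.

The 4-(methoxycarbonyl)phenyl member and the benzyl member share a core of four carbons, C8, C4, C2 and C3, which on each left-hand side form a four-membered ring. In that ring C8 carries the varied group and one hydrogen, C3 is a methylene, and C4 and C2 are joined by the ring's double bond. On each right-hand side the ring is gone, and the same four carbons form an open chain of two double bonds, with C3 as its methylene end and C8 at the opposite end. In both reactions the bond C8-C3 breaks, C8-C4 rises to a double bond, C2-C3 rises to a double bond, and C4-C2 drops to a single bond. The changed group stands on C8 on both sides of each reaction, on an atom whose bonds change. In the 4-(methoxycarbonyl)phenyl member a benzene ring is bonded to C8 directly, and the ester group stands further off, on the opposite position of that ring. In the benzyl member a methylene is bonded to C8, and an unsubstituted benzene ring stands next to it.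

Both reaction energies are defined alike: the difference between the reactant and the product, each at its lowest located minimum, with the left-hand side subtracted; a difference of 1.0 kcal/mol or less is too close to call; above that, the lower reaction energy is the more negative or less positive one; at neither level is a structure relaxed again: reactants and products stand as optimised at B3LYP-D3(BJ)/def2-SVP; neither the kind of energy nor the medium changes: each number is an electronic reaction energy in the gas phase. At M06-2X/def2-TZVP the reaction energy of the 4-(methoxycarbonyl)phenyl member is -13.9 kcal/mol and that of the benzyl member -11.2 kcal/mol; the two differ by 2.7 kcal/mol, with the 4-(methoxycarbonyl)phenyl member the lower. For the reaction energy at ωB97M-V/def2-TZVP the calculation returns -11.7 kcal/mol for the 4-(methoxycarbonyl)phenyl member and -9.8 kcal/mol for the benzyl member; the two differ by 1.9 kcal/mol, with the 4-(methoxycarbonyl)phenyl member the lower. The benzyl member's reaction energy less the 4-(methoxycarbonyl)phenyl member's equals the energy of an exchange on paper, in which the benzyl member's reaction runs forwards and the 4-(methoxycarbonyl)phenyl member's backwards. As the level changes, the 4-(methoxycarbonyl)phenyl member's reaction energy shifts by +2.2 kcal/mol, the benzyl member's by +1.4 kcal/mol; that takes the difference from +2.7 kcal/mol to +1.9 kcal/mol: a change of 0.8 kcal/mol. For 177 pairs from 120 reactions of the class, a reaction energy shifts by 1.4 kcal/mol in the median, a difference by 0.2 kcal/mol (sizes only); eight in ten differences change by 0.6 kcal/mol at most; 107 pairs can be ranked at M06-2X/def2-TZVP, and at ωB97M-V/def2-TZVP the ranking is unchanged in 95, reversed in none and lost, as too close, in 12; this pair was itself counted. Looking ahead to the next pair of this class, take the difference at ωB97M-V/def2-TZVP to be its value at M06-2X/def2-TZVP: within 0.6 kcal/mol of that value eight times out of ten; the ranking is kept in 95 of 107 ranked pairs; single reaction energies are shifted at least twice as much, 1.4 kcal/mol against 0.2 kcal/mol in the median; what is measured is the change of level, not the error of either level. This pair: a change of 0.8 kcal/mol in the difference, outside the 0.6 kcal/mol that covers eight pairs in ten; the 4-(methoxycarbonyl)phenyl member stays the lower member, at M06-2X/def2-TZVP and at ωB97M-V/def2-TZVP.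

How often such an estimate holds was counted on some computed cases of the class; for further cases it may hold less often.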